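How high is the barrier of this step, when one saddle point can be quoted as several different numbers?

Let us begin with what sits on the reacting atoms in the drawing: `COC(=O)[N-:5][N+:3](C)=[CH2:8].N#CC[C:1]#[CH:7]>>COC(=O)[N:5]1[N:3](C)[CH2:8][CH:7]=[C:1]1CC#N`. N5 carries the formal negative charge and the ester group, and it is bonded to N3, which carries the formal positive charge and a methyl group. C8 is a bare methylene end on N3. C7 is the terminal alkyne carbon with its hydrogen, and C1 carries the cyanomethyl group. The two new bonds are C8-C7 and N5-C1. C8-N3 drops to a single bond, and C7-C1 drops to a double bond. The product holds a five-membered ring.

The step drawn here, read from left to right, is a 1,3-dipolar cycloaddition of an azomethine imine to an alkyne.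

Before any number, consider what a forecaster made of these structures. The forecaster reasoned that the ester group on N5 stabilized the dipole. That stabilization should raise the barrier somewhat. The alkyne should be only modestly activated, since its cyano group stands one carbon removed. The forecaster concluded that this was no strongly accelerated case. The forecaster reasoned that two new sigma bonds would be gained at the cost of the alkyne pi bond and the carbon-nitrogen pi bond of the dipole. One would expect a strongly negative reaction energy from that trade.

Now we can take the energies one kind at a time. For the numbers that follow, the level is ωB97M-V/def2-TZVP//B3LYP-D3(BJ)/def2-SVP in the gas phase, the energies are given in electronic energy and a barrier is counted from the separated molecules, unless something else is named. The calculation gives a 5.1 kcal/mol barrier in electronic energy above the separated molecules at ωB97M-V/def2-TZVP//B3LYP-D3(BJ)/def2-SVP in the gas phase. As for the climb, the blind forecast of 17.0 kcal/mol for the barrier in electronic energy above the separated molecules at ωB97M-V/def2-TZVP//B3LYP-D3(BJ)/def2-SVP in the gas phase turned out 11.9 kcal/mol too high.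

Zero-point energy is the next term, and with it we reach a 6.2 kcal/mol barrier in electronic energy with zero-point energy above the separated molecules at ωB97M-V/def2-TZVP//B3LYP-D3(BJ)/def2-SVP in the gas phase. At B3LYP-D3(BJ)/def2-SVP in the gas phase, electronic energy with zero-point energy in place of electronic energy raises the barrier, counted from the separated molecules, by 1.1 kcal/mol.

The enthalpy of activation is the heat content of the saddle point relative to the separated molecules, with vibrational, rotational and translational energy and the pressure-volume term included. Enthalpy brings us to a 5.8 kcal/mol barrier in enthalpy above the separated molecules at ωB97M-V/def2-TZVP//B3LYP-D3(BJ)/def2-SVP in the gas phase. At B3LYP-D3(BJ)/def2-SVP in the gas phase, enthalpy in place of electronic energy moves the barrier, counted from the separated molecules, by 0.7 kcal/mol: the two values count as about the same.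

Free energy starts from the harmonic treatment, which gives a 19.2 kcal/mol barrier in free energy (harmonic, 1 atm) above the separated molecules at ωB97M-V/def2-TZVP//B3LYP-D3(BJ)/def2-SVP in the gas phase. At B3LYP-D3(BJ)/def2-SVP in the gas phase, free energy (harmonic, 1 atm) in place of electronic energy raises the barrier, counted from the separated molecules, by 14.1 kcal/mol. Treating the low modes after Grimme gives a 19.7 kcal/mol barrier in free energy (low modes after Grimme, 1 atm) above the separated molecules at ωB97M-V/def2-TZVP//B3LYP-D3(BJ)/def2-SVP in the gas phase. The other standard state brings a 17.3 kcal/mol barrier in free energy (harmonic, 1 M) above the separated molecules at ωB97M-V/def2-TZVP//B3LYP-D3(BJ)/def2-SVP in the gas phase and a 17.8 kcal/mol barrier in free energy (low modes after Grimme, 1 M) above the separated molecules at ωB97M-V/def2-TZVP//B3LYP-D3(BJ)/def2-SVP in the gas phase.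

Now let us follow the step to its end. This step has a reaction energy of -63.7 kcal/mol in electronic energy between the minima at the two ends of the path at ωB97M-V/def2-TZVP//B3LYP-D3(BJ)/def2-SVP in the gas phase. The same path shows a reaction energy of -61.9 kcal/mol in electronic energy between the minima at the two ends of the path at B3LYP-D3(BJ)/def2-SVP in the gas phase. The calculation adds a reaction energy of -71.0 kcal/mol in electronic energy between the separate, relaxed molecules of the two sides at ωB97M-V/def2-TZVP//B3LYP-D3(BJ)/def2-SVP in the gas phase. The blind forecast of -48.0 kcal/mol for the reaction energy in electronic energy between the separate, relaxed molecules of the two sides at ωB97M-V/def2-TZVP//B3LYP-D3(BJ)/def2-SVP in the gas phase turned out 23.0 kcal/mol too high.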